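I start with the drawing: `c1cccc2c1OC[C@]1([C@@H]2c2cc(c(OC[CH:8]=[CH2:1])[c:2]c2C1)O)O>>c1(O)c2[c:2](c3C[C@]4(O)[C@H](c3c1)c1c(cccc1)OC4)[C@H:8](CO2)[CH2:1]`. C2 is a ring carbon with an open valence and no hydrogen. One ring neighbour of C2 carries the oxygen of the allyl ether. The other ring neighbour carries a methylene of the fused ring. Beyond the ether oxygen comes a methylene, then C8, then C1, the terminal methylene of the alkene. A hydroxyl group sits on the ring carbon next to the ether carbon. This is a five-membered ring closure by an aryl radical on an allyl group. I commit to the drawn connection: C2 bonds to C8, the inner alkene carbon, and C8-C2 forms. C1-C8 drops to a single bond. In the product, C1 is a methylene with the open valence, attached to C8, and C8 belongs to the new ring.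

I have four questions. How close are C8 and C2 at the transition state? How much has C1-C8 changed there? How high is the barrier? Where does the step finish?

I take the alkene bond now. The computation gives C1-C8 measuring 1.32 Å at the path's reactant end, C1-C8 measuring 1.34 Å at the saddle point and C1-C8 measuring 1.48 Å at the path's product end. Then I turn to the new bond. The optimised structures have C8-C2 measuring 2.31 Å at the saddle point and C8-C2 measuring 1.52 Å at the product end of the path.

Now the energy: the zero is the starting minimum, in gas-phase free energy (low modes treated after Grimme, at 298 K and 1 atm). The source of both energies and geometries is OrbMol v2, which is a neural network potential. I write down a barrier that comes to 3.3 kcal/mol. For the whole step I note a reaction energy of -32.3 kcal/mol between the minima at either end. A single starting conformer lies behind the barrier. The potential was built to copy ωB97M-V in def2-TZVPD.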